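The forecaster saw the two structures, the bonds that change, the level and the medium; it saw no length, no bond order and no energy of the calculation. The reaction as drawn is `c1ccc([N+:4](=[CH2:3])[O-:7])cc1.O=[N+]([O-])[CH:2]=[CH2:8]>>O=[N+]([O-])[C@H:2]1[CH2:3][N:4](c2ccccc2)[O:7][CH2:8]1`. The step drawn here, read from left to right, is a 1,3-dipolar cycloaddition of a nitrone to an alkene. Partner A is `[CH2:3]=[N+:4]([O-:7])c1ccccc1`, which bears C3, N4 and O7, and partner B is `[CH2:8]=[CH:2][N+](=O)[O-]`, which bears C2 and C8.

The drawing alone tells a good deal. C3 is the methylene end of the carbon-nitrogen double bond of partner A. N4 carries the phenyl ring and a positive formal charge, and O7 carries the negative one. In partner B, C2 carries the nitro group and C8 is the unsubstituted end of the double bond. Two bonds form, C3-C2 and O7-C8. C3-N4 drops to a single bond, and C2-C8 drops to a single bond. The product holds a ring of five atoms, running C2, C3, N4, O7, C8 and back to C2, with the nitro group on C2 and the phenyl ring on N4.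

The forecaster reasoned that the nitro group would leave the alkene of partner B electron-poor. It mistook C3 for the nucleophilic end, which in a nitrone is the oxygen, and C2 for the electrophilic carbon, which in this alkene is C8, and so reasoned that charge transfer would be most productive where C3 meets C2. It expected C3-C2 to be the more advanced of the two new bonds at the transition state. The forecaster wrongly thought that O7 would be a weaker nucleophile and that C8 would not be activated toward it; O7 is the more nucleophilic end, and the nitro group does activate C8. On those mistaken premises, C3-C2 should be the shorter contact at the transition state and O7-C8 the longer one. The forecaster argued that the electronic barrier would pick up an entropic cost on conversion to free energy from a prereactive complex. The forecaster inferred from partial bonds of those lengths that the transition state would be early rather than central.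

Now to the calculation, and to its conventions before anything else: the level is B3LYP-D3(BJ)/def2-TZVP//B3LYP-D3(BJ)/def2-SVP in the gas phase, the energies are given in free energy (low modes after Grimme, 1 atm) and a barrier is counted from the complex of the two partners, unless something else is named. For the partial bonds and the atoms, bond orders are Wiberg bond orders in the IAO basis and charges are IAO charges, at B3LYP-D3(BJ)/def2-SVP. The path has a single stage. The calculation follows the endo path, with the nitro group as the reference group on the alkene, and at its transition state the reacting atoms form a ring of five atoms.

The new carbon-carbon bond ends with a C3-C2 distance of 1.54 Å at the product end of the path, and the transition state has a C3-C2 distance of 2.26 Å at the transition state. The forecast of 2.15 Å for C3-C2 turned out 0.11 Å too short, which counts as a hit. The new carbon-oxygen bond ends with an O7-C8 distance of 1.44 Å at the product end of the path, and the transition state has an O7-C8 distance of 1.99 Å at the transition state. The forecast of 2.40 Å for O7-C8 turned out 0.41 Å too long.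

Distances are one measure of these contacts, and bond orders are another. In bond order, the bond order of O7-C8 at the transition state, 0.42, is larger than that of C3-C2, 0.32. Elsewhere in the ring stand C3-N4 with a bond order of 1.40 at the transition state, C2-C8 with a bond order of 1.46 and N4-O7 with a bond order of 1.19. How far have the new bonds come? C3-C2 has covered 30% of the way to its product bond order, and O7-C8 has covered 40% of the way to its product bond order. The forecast that C3-C2 would be the more advanced bond and the shorter contact does not hold. The two forming bonds have made 35% of their change in bond order on average, and the optimised structure has a synchronicity of 0.86 at the transition state. On the position of the saddle point along the path, the blind forecast that the transition state would be early holds: this is an early transition state.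

The frontier orbitals of the two partners come next. Across the two of them, the gap from the HOMO of partner B to the LUMO of partner A at B3LYP-D3(BJ)/def2-SVP, 6.6 eV, is larger than the gap from the HOMO of partner A to the LUMO of partner B at B3LYP-D3(BJ)/def2-SVP, 3.5 eV. At the saddle point, charge has moved between the partners: partner A has given up 0.11 e of charge at the transition state, and partner B has taken up 0.11 e of charge at the transition state.

Reshaping the partners has its price, and the electronic distortion energy of partner A at B3LYP-D3(BJ)/def2-SVP in the gas phase, 9.6 kcal/mol, is larger than that of partner B, 8.1 kcal/mol. Against that price stands an electronic interaction energy of -20.9 kcal/mol between the two distorted partners at the transition state at B3LYP-D3(BJ)/def2-SVP in the gas phase. Over the whole step the calculation gives a -17.0 kcal/mol reaction energy at B3LYP-D3(BJ)/def2-TZVP//B3LYP-D3(BJ)/def2-SVP in the gas phase, in free energy (low modes after Grimme, 1 atm), between the minima at the two ends of the path.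

What remains is the height of the saddle point itself. On the geometries optimised at B3LYP-D3(BJ)/def2-SVP, the saddle point's and those of the minima on both sides, the barrier in free energy (low modes after Grimme, 1 atm) above the complex of the two partners in the gas phase comes to 8.5 kcal/mol at B3LYP-D3(BJ)/def2-SVP, 10.9 kcal/mol at M06-2X/6-311+G(d,p), 12.0 kcal/mol at ωB97X-D/6-311+G(d,p), 10.0 kcal/mol at ωB97X-D/def2-SVP and 11.0 kcal/mol at B3LYP-D3(BJ)/def2-TZVP. The blind forecast of 18.0 kcal/mol for the barrier in free energy (low modes after Grimme, 1 atm) above the complex of the two partners at B3LYP-D3(BJ)/def2-TZVP//B3LYP-D3(BJ)/def2-SVP in the gas phase turned out 7.0 kcal/mol too high. For steps of this kind the more reliable ωB97M-V/def2-TZVP puts the reaction energy about 11 kcal/mol lower than B3LYP-D3(BJ)/def2-TZVP does, which would make it about -28 kcal/mol in free energy for this step.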